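Question: for the step `O=[CH:5][CH2:2][N:1]=[CH2:4]>>O=[CH:5][N+:1](=[CH2:4])[CH2-:2]`, in which the formyl group moves from carbon to nitrogen, how high is the barrier, how long are the two changing bonds at the saddle point, and where on the path does that saddle point lie?

On seeing the structures, the forecaster thought of a shift of the formyl group between two neighbouring atoms. The reactant `[CH2:4]=[N:1][CH2:2][CH:5]=O` carries the aldehyde carbon C5 on the methylene carbon C2, and C2 is bonded to the imine nitrogen N1. In the product `[CH2:4]=[N+:1]([CH2-:2])[CH:5]=O` the formyl carbon stands on N1, which is drawn with a positive formal charge, and C2 is drawn with a negative one. C5-N1 forms and C2-C5 breaks, and the reacting atoms C2, C5 and N1 make a ring of three atoms at the transition state.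

The forecaster reasoned that the lone pair on the imine nitrogen would reach across this small ring to the carbonyl carbon. It reasoned that the electrons of the bond being given up would be pushed back onto the methylene carbon. The product was thought to be a charge-separated species that would lie high above the neutral starting material in the gas phase, so the forecaster expected a late transition state. The forecaster argued that the carbonyl oxygen could take up some electron density during the migration, and that the cationic nitrogen could steady the neighbouring carbanion somewhat. Even with this help, a neutral acyl migration through such a ring to a charge-separated product should be costly, in the forecaster's view. For the geometry the forecaster pictured a bridged arrangement in which both partial bonds would be stretched. The old carbon-carbon bond was expected to be stretched clearly beyond a normal single bond. The new carbon-nitrogen bond was expected to be approaching its final length.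

Now the calculation, beginning with the geometry. The optimised saddle point has a single imaginary frequency of 462i cm-1, and the path runs in one stage. The new bond comes out as C5-N1 at 1.56 Å at the transition state, to be set beside C5-N1 at 1.46 Å at the product end of the path. On this distance, the blind forecast of 1.70 Å for C5-N1 at the transition state was 0.14 Å too long, which counts as a hit. The bond that is given up starts as C2-C5 at 1.52 Å at the reactant end of the path and stands as C2-C5 at 1.85 Å at the transition state. The forecast of 2.00 Å for C2-C5 was 0.15 Å too long, which counts as a hit.

How far have the two bonds come? A word on definitions: the charges are IAO charges and the bond orders are of Wiberg's kind, in the IAO basis, at B3LYP-D3(BJ)/def2-SVP. By that count C5-N1 has made 75% of its change in bond order at the transition state, and C2-C5 has made 50% of its change in bond order. The calculation adds that on average the two forming and breaking bonds stand at 63% of their change in bond order. As to the position of the saddle point, the blind forecast that the transition state would be late holds: this is a late transition state.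

The energy remains. For the convention, unless something else is named, an energy here is an electronic energy at ωB97M-V/def2-TZVP on geometries from B3LYP-D3(BJ)/def2-SVP in the gas phase, and a barrier is counted from the minimum at the reactant end of the path. The end of the path is reached with a reaction energy in electronic energy between the minima at the two ends of the path at ωB97M-V/def2-TZVP//B3LYP-D3(BJ)/def2-SVP in the gas phase that comes to 34.5 kcal/mol. The migration itself has a 51.8 kcal/mol barrier in electronic energy above the minimum at the reactant end of the path at ωB97M-V/def2-TZVP//B3LYP-D3(BJ)/def2-SVP in the gas phase. For the height of this climb, the blind forecast of 45.0 kcal/mol for the barrier in electronic energy above the minimum at the reactant end of the path at ωB97M-V/def2-TZVP//B3LYP-D3(BJ)/def2-SVP in the gas phase was 6.8 kcal/mol too low.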